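I start with the ring of atoms in which the bonds change, and for that I write the step down as drawn: `Fc1cccc(C[N+:8]([B-:7](F)(F)[CH2:1][CH:6]=[CH2:2])=[CH2:4])c1>>Fc1cccc(C[N:8]([B:7](F)F)[CH2:4][CH2:2][CH:6]=[CH2:1])c1`.

I walk round the labels. B7 carries the allyl chain through C1, and the chain runs C1, C6, C2. N8 carries B7 and is double-bonded to C4. C2 and C4 are the two ends that meet. At the saddle point the reacting atoms form a ring of six, in a chair: B7, C1, C6, C2, C4 and N8.

As drawn, from left to right, this step is a transfer of the allyl group from boron to the imine carbon within the adduct of an allylborane with an imine, over a ring of six, giving an aminoborane.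

Now the bonds, one at a time. C2-C4 forms. C1-B7 breaks. C2-C6 drops to a single bond. C6-C1 rises to a double bond. N8-C4 drops to a single bond. The formal charges on N8 and B7 are gone in the product. Both fluorines stay on B7, and the fluorinated benzyl group stays on N8.

I fix the structures next. The saddle point and the minima on both sides were optimised at B3LYP-D3(BJ)/def2-SVP. Each of the two remaining levels is a single point on those geometries.

So I have three questions. How high is the barrier at the level of the optimisation? Where does the product lie? What do the two single-point levels give for the same structures?

One convention now: unless something else is named, an energy here is an electronic energy at B3LYP-D3(BJ)/def2-SVP in the gas phase and a barrier is counted from the reactant at its lowest located minimum.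

The calculation gives a barrier of 5.1 kcal/mol at B3LYP-D3(BJ)/def2-SVP in the gas phase, in electronic energy, above the reactant at its lowest located minimum. For the whole step I get a reaction energy of -24.6 kcal/mol at B3LYP-D3(BJ)/def2-SVP in the gas phase, in electronic energy, between the reactant and the product, each at its lowest located minimum.

I turn to M06-2X/def2-TZVP. Here I get a barrier of 8.3 kcal/mol at M06-2X/def2-TZVP//B3LYP-D3(BJ)/def2-SVP in the gas phase, in electronic energy, above the reactant at its lowest located minimum. The step as a whole comes out with a reaction energy of -25.3 kcal/mol at M06-2X/def2-TZVP//B3LYP-D3(BJ)/def2-SVP in the gas phase, in electronic energy, between the reactant and the product, each at its lowest located minimum. I want the shift against the starting level. From B3LYP-D3(BJ)/def2-SVP to M06-2X/def2-TZVP//B3LYP-D3(BJ)/def2-SVP the barrier, counted from the reactant at its lowest located minimum, rises by 3.2 kcal/mol; both barriers are in electronic energy in the gas phase.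

Then I take PBE0-D3(BJ)/def2-TZVP. This time I get a barrier of 4.6 kcal/mol at PBE0-D3(BJ)/def2-TZVP//B3LYP-D3(BJ)/def2-SVP in the gas phase, in electronic energy, above the reactant at its lowest located minimum. For the whole step I note a reaction energy of -25.9 kcal/mol at PBE0-D3(BJ)/def2-TZVP//B3LYP-D3(BJ)/def2-SVP in the gas phase, in electronic energy, between the reactant and the product, each at its lowest located minimum. One shift remains to write down. From B3LYP-D3(BJ)/def2-SVP to PBE0-D3(BJ)/def2-TZVP//B3LYP-D3(BJ)/def2-SVP the barrier, counted from the reactant at its lowest located minimum, moves by 0.5 kcal/mol: the two values count as about the same; both barriers are in electronic energy in the gas phase.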